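`C/[N:1]=[CH:6]/[C:9](Br)=[CH:5]\[O:8][SiH:3](C)C`

Bonds to settle here: N1-Si3 forms and O8-Si3 breaks, as drawn in `C/[N:1]=[CH:6]/[C:9](Br)=[CH:5]\[O:8][SiH:3](C)C>>C[N:1](/[CH:6]=[C:9](/Br)[CH:5]=[O:8])[SiH:3](C)C`. The step drawn here, read from left to right, is a 1,5-shift of a silyl group from oxygen to nitrogen. The reactant is an open chain with N1 and O8 as its two heteroatom ends and C6, C9 and C5 between them. N1 carries a methyl group and is double-bonded to C6, which gives an imine at that end. C6 bears one hydrogen and has a single bond to C9. C9 carries the bromine and is double-bonded to C5. C5 bears one hydrogen and has a single bond to O8. O8 is bonded to Si3, and Si3 carries one hydrogen and two methyl groups, which gives a silyl enol ether at that end. The product is an open chain too. Its N1 is an amine nitrogen with three single bonds, to the methyl group, to C6 and to Si3, and it is attached to a carbon-carbon double bond. Its O8 is the oxygen of an aldehyde, bonded to C5 alone. Along the chain, C6-C9 rises to a double bond and N1-C6 drops to a single bond. At the oxygen end, C5-O8 rises to a double bond and C9-C5 drops to a single bond. Each reaction energy is taken between the reactant and the product, each at its lowest located minimum; both levels are run on one set of geometries, from B3LYP-D3(BJ)/def2-SVP; the energies are electronic, in the gas phase. This step's reaction energy is 1.7 kcal/mol at M06-2X/def2-TZVP and 0.6 kcal/mol at ωB97M-V/def2-TZVP, a shift of -1.1 kcal/mol. Among the 66 steps counted for this class, shifts run from -2.1 kcal/mol to -0.7 kcal/mol in eight cases of ten, with a median of -1.4 kcal/mol; this step, one of those counted, lies inside that span. Given a further step of the class, take 1.4 kcal/mol off the value at M06-2X/def2-TZVP, and the result estimates its reaction energy at ωB97M-V/def2-TZVP, give or take 0.7 kcal/mol, as far as that span reaches from the median; the margin tells how well the one level can stand in for the other in this class, not how accurate either is. For this step the rule yields 1.7 kcal/mol less 1.4 kcal/mol, that is 0.3 kcal/mol; the value computed at ωB97M-V/def2-TZVP is 0.6 kcal/mol, 0.3 kcal/mol away, inside the margin.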